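Question: for the cycloaddition `CC[C:2](C)=[N+:1]=[N-:4].CC[C:3]#[CH:8]>>CC[C@@:2]1(C)[N:1]=[N:4][C:3](CC)=[CH:8]1`, what does "the barrier" mean, and which numbers can be quoted for its one saddle point?

Answer. The bonds change within a ring of five atoms: C2, N1 and N4 of the diazo compound `CC[C:2](C)=[N+:1]=[N-:4]` and C3 and C8 of the alkyne `[CH:8]#[C:3]CC`. Two bonds form. C2-C8 forms between the diazo carbon and the unsubstituted end of the alkyne, and N4-C3 forms between the terminal nitrogen and the alkyne carbon that bears the ethyl group. C2-N1 drops to a single bond, and the triple bond C8-C3 is drawn double in the product `CC[C:3]1=[CH:8][C@@:2](C)(CC)[N:1]=[N:4]1`, where C2 carries a methyl and an ethyl group and has four single bonds. How high does the saddle point lie, from where is that height counted, and how far does the number move with the level and the medium?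

A convention comes before any energy: barriers are counted from the separated molecules; unless something else is named they are given in electronic energy, in the gas phase, at ωB97M-V/def2-TZVP//B3LYP-D3(BJ)/def2-SVP. For this approach of the two molecules the calculation finds a barrier of 11.9 kcal/mol in electronic energy above the separated molecules at ωB97M-V/def2-TZVP//B3LYP-D3(BJ)/def2-SVP in the gas phase.

Now the starting point of the count. The two partners can also meet in a complex ahead of the saddle point, and from that zero the same saddle point has a barrier of 15.5 kcal/mol in electronic energy above the complex of the two partners at ωB97M-V/def2-TZVP//B3LYP-D3(BJ)/def2-SVP in the gas phase. How far apart do the two zeros lie at the level of the geometry? There, counted from the complex of the two partners the barrier in electronic energy at B3LYP-D3(BJ)/def2-SVP in the gas phase is 4.8 kcal/mol higher than counted from the separated molecules. The depth of the complex is no sharp number here: in a double-zeta basis close partners borrow each other's basis functions, and that lowers both the complex and the transition state by a few kcal/mol against the separated molecules.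

Next the level of theory, with nothing moved in the structures: with the saddle point and the minima on both sides kept as optimised at B3LYP-D3(BJ)/def2-SVP, the barrier in electronic energy above the separated molecules in the gas phase comes to 8.9 kcal/mol at B3LYP-D3(BJ)/def2-SVP, 7.6 kcal/mol at B3LYP-D3(BJ)/6-31G(d), 11.6 kcal/mol at M06-2X/6-311+G(d,p), 13.6 kcal/mol at M06-2X/def2-TZVP and 11.9 kcal/mol at ωB97M-V/def2-TZVP. Against the geometry's own level, going from B3LYP-D3(BJ)/def2-SVP to B3LYP-D3(BJ)/6-31G(d)//B3LYP-D3(BJ)/def2-SVP, in electronic energy in the gas phase, lowers the barrier, counted from the separated molecules, by 1.3 kcal/mol. With the other functional, going from B3LYP-D3(BJ)/def2-SVP to M06-2X/6-311+G(d,p)//B3LYP-D3(BJ)/def2-SVP, in electronic energy in the gas phase, raises the barrier, counted from the separated molecules, by 2.8 kcal/mol. In its second basis, going from B3LYP-D3(BJ)/def2-SVP to M06-2X/def2-TZVP//B3LYP-D3(BJ)/def2-SVP, in electronic energy in the gas phase, raises the barrier, counted from the separated molecules, by 4.8 kcal/mol.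

What remains is the medium, treated as a continuum around the same structures. For acetonitrile, going from the gas phase to a conductor-like polarizable continuum model of acetonitrile at B3LYP-D3(BJ)/def2-SVP, in electronic energy, raises the barrier, counted from the separated molecules, by 1.6 kcal/mol. In the second model of that solvent, going from the gas phase to the SMD (solvation model based on density) continuum model of acetonitrile at B3LYP-D3(BJ)/def2-SVP, in electronic energy, raises the barrier, counted from the separated molecules, by 1.2 kcal/mol. For toluene, going from the gas phase to a conductor-like polarizable continuum model of toluene at B3LYP-D3(BJ)/def2-SVP, in electronic energy, moves the barrier, counted from the separated molecules, by 0.9 kcal/mol, which counts as about the same. Computed with the second model, going from the gas phase to the SMD (solvation model based on density) continuum model of toluene at B3LYP-D3(BJ)/def2-SVP, in electronic energy, moves the barrier, counted from the separated molecules, by 0.9 kcal/mol, which counts as about the same.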